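Start with what sits on the reacting atoms in `O=c1o[cH:6][cH:5][cH:3][cH:8]1.COC(=O)[C:9](CO)=[CH2:4]>>COC(=O)[C@:9]1(CO)[C@H:8]2C(=O)O[C@H:6]([CH:5]=[CH:3]2)[CH2:4]1`. The step drawn here, read from left to right, is a Diels-Alder reaction of a 2-pyrone with an alkene. The pyrone ring holds a run of four carbons, C8, C3, C5 and C6, each carrying one hydrogen. At one end of that run, C8 is bonded to the ring carbonyl carbon. At the other end, C6 is bonded to the ring oxygen. As drawn, the run has double bonds at C8-C3 and C5-C6, with the single bond C3-C5 between them. In the alkene, C4 is a methylene end with two hydrogens, while C9 carries a methyl ester group and a hydroxymethyl group. Read from left to right, C8-C9 forms and C6-C4 forms, which makes two new bonds. C9-C4 drops to a single bond, as do C8-C3 and C5-C6, and C3-C5 rises to a double bond. New in the product is a six-membered carbocycle running through C8, C9, C4, C6, C5 and C3, with the lactone link bridging C8 and C6 as a second ring system over it. C9 now bears four carbons: the ester carbon, the hydroxymethyl carbon, C8 and C4. C8 and C6 are the bridgeheads, each keeping one hydrogen, and C4 is a methylene between C9 and C6. The product is drawn with three stereocentres, at C9, C8 and C6. Electronic energies in the gas phase, barriers from the separated molecules; both levels on geometries from B3LYP-D3(BJ)/def2-SVP. This step's barrier reads 13.0 kcal/mol at B3LYP-D3(BJ)/def2-SVP and 17.8 kcal/mol at ωB97M-V/def2-TZVP, a move by +4.8 kcal/mol. Of its class 180 steps are computed alike: for them that move has a median of +4.7 kcal/mol, and eight of ten lie between +3.9 kcal/mol and +6.2 kcal/mol: this step lies inside that span. Take the barrier at B3LYP-D3(BJ)/def2-SVP of a next step computed alike and add the median of its class; the barrier at ωB97M-V/def2-TZVP should lie within 1.5 kcal/mol of that: the sum lay that near in eight of ten or more of the steps counted. With nothing added this step's barriers at B3LYP-D3(BJ)/def2-SVP and at ωB97M-V/def2-TZVP lie 4.8 kcal/mol apart; once the median is added the distance is 0.1 kcal/mol (the sum: 17.7 kcal/mol): within the allowance. This step is itself among the 180 steps counted.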